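Could you walk me through this step, from the drawing to the energies?

Gladly, and we begin with the drawing itself: `CCOC(=O)/[C:2](=[C:5](\C)[CH-:6][N+:10](C)=[CH2:1])[CH3:9]>>CCOC(=O)[C:2](/[C:5](C)=[CH:6]\[N:10](C)[CH3:1])=[CH2:9]`

Take the left side atom by atom. C2 carries the ester group and stands in a double bond to C5. C2 also carries C9, a methyl carbon, and H9 is one of the three hydrogens on C9. C5 carries a methyl group of its own and is joined to C6. C6 bears one hydrogen and the formal minus charge. Next to it stands N10, with the formal plus charge and a methyl group. N10 is joined by a double bond to C1, a methylene end with two hydrogens. So the chain runs C9, C2, C5, C6, N10, C1, with C9 and C1 at its two ends.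

Now the right side. The former H9 stands on C1, which has become a methyl group on N10. C9 is a methylene end, double-bonded to C2, and C5 and C6 are joined by a double bond. N10 and C6 are neutral as drawn.

As drawn, from left to right, this step is a [1,6] shift of hydrogen from a methyl group, cis to the dipole on the far carbon of the vinyl group, to the methylene end of a vinyl azomethine ylide, giving an N-methyl-1-aminodiene.

As drawn, H9-C1 forms and H9-C9 breaks. In the same step C9-C2 rises to a double bond and C5-C6 rises to a double bond, while C2-C5 drops to a single bond and N10-C1 drops to a single bond.

We need two conventions for the path. Energies are given in electronic energy at B3LYP-D3(BJ)/def2-SVP in the gas phase and a barrier is counted from the minimum at the reactant end of the path, unless something else is named. Likewise, bond orders are Wiberg bond orders in the IAO basis and charges are IAO charges.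

Now keep your eye on H9, with C9 on one side and C1 on the other. The point at 25% of the stretch of the path in which the bonds change has an electronic energy at B3LYP-D3(BJ)/def2-SVP in the gas phase of 2.7 kcal/mol above the minimum at the reactant end of the path, with 1.71 Å for H9-C1 (bond order 0.18), 1.16 Å for H9-C9 (0.76).

How high is the top of the path? The calculation gives a 4.1 kcal/mol barrier above the minimum at the reactant end of the path, in electronic energy at B3LYP-D3(BJ)/def2-SVP in the gas phase. On the same geometry, a second level gives a 6.7 kcal/mol barrier above the minimum at the reactant end of the path, in electronic energy at ωB97M-V/def2-TZVP//B3LYP-D3(BJ)/def2-SVP in the gas phase.

Where does the transition state lie? 43% of the stretch of the path in which the bonds change lies before the transition state.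

And what position does it have in terms of the bonds to H9? At the transition state the two forming and breaking bonds stand, on average, at 38% of their change in bond order; under 40% counts as early and over 60% as late, so it is early; the per cent of the stretch measures something else, the place on the way. The path runs in one stage.

Now look at C1, which receives H9, and at C9, which gives it up. The point at 96% of the stretch of the path in which the bonds change has an electronic energy at B3LYP-D3(BJ)/def2-SVP in the gas phase of 11.5 kcal/mol below the minimum at the reactant end of the path, with 1.11 Å for H9-C1 (bond order 0.88), 1.96 Å for H9-C9 (0.06). At 96% of that stretch the path is not yet at its end: the energy there lies 5.6 kcal/mol above the minimum at the product end of the path. Across the step as a whole comes a reaction energy of -17.1 kcal/mol between the minima at the two ends of the path, in electronic energy at B3LYP-D3(BJ)/def2-SVP in the gas phase.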